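Let us put the two alkenes on the board, `[CH2:3]=[CH:7]C(C)(C)C` and `[CH2:3]=[CH:7]c1ccoc1`, beside the one dipole that both of them meet, `C=[O+][O-]`. One alkene has a tert-butyl group on C7; the other has a 3-furyl group on C7, attached through a ring carbon. C3 is a plain methylene end in both. Now we draw the step for each member: `[CH2:8]=[O+:5][O-:9].CC(C)(C)[CH:7]=[CH2:3]>>CC(C)(C)[C@@H:7]1[CH2:8][O:5][O:9][CH2:3]1` and `[CH2:8]=[O+:5][O-:9].c1cc([CH:7]=[CH2:3])co1>>c1cc([C@H:7]2[CH2:8][O:5][O:9][CH2:3]2)co1`. Reading the labels, C8 of the dipole joins C7 and O9 joins C3: C8-C7 and O9-C3 are the new bonds. C8-O5 drops to a single bond. C7-C3 drops to a single bond. The group we changed sits directly on an atom that gains a bond. The product in each case is drawn with a five-membered ring that holds two adjacent oxygens.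

What would one expect from the structures alone? The forecaster reasoned that the 3-furyl ring would be conjugated with the alkene and would delocalize partial radical and ionic character at C7. It expected that ring to narrow the frontier orbital gap with the dipole as well. The tert-butyl group should offer no conjugation, and the forecaster thought its methyl groups would resist the approach of C8. The forecaster concluded that both effects would point the same way; it expected the lower barrier for the 3-furyl member and guessed a figure for the gap.

The level is ωB97M-V/def2-TZVP//B3LYP-D3(BJ)/def2-SVP in the gas phase and the energies are given in electronic energy, unless something else is named; a barrier is counted from the separated molecules. The blind forecast that the 3-furyl member would have the lower barrier holds: the barrier in electronic energy above the separated molecules at ωB97M-V/def2-TZVP//B3LYP-D3(BJ)/def2-SVP in the gas phase for the 3-furyl member, -1.9 kcal/mol, is lower than that for the tert-butyl member, -0.2 kcal/mol. The barrier in electronic energy above the separated molecules at ωB97M-V/def2-TZVP//B3LYP-D3(BJ)/def2-SVP in the gas phase of the 3-furyl member lies 1.7 kcal/mol below that of the tert-butyl member. As for the size of that gap, the blind forecast of 3.0 kcal/mol for the gap by which the 3-furyl member would lie below the other, both barriers taken in electronic energy above the separated molecules at ωB97M-V/def2-TZVP//B3LYP-D3(BJ)/def2-SVP in the gas phase, came out 1.3 kcal/mol too large, which counts as a hit.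

Now we look at each transition state, one bond at a time. The varied group stands on C7. The next bond to ask about is C8-C7, and then O9-C3. The bond orders are of Wiberg's kind, in the IAO basis, at B3LYP-D3(BJ)/def2-SVP. C8-C7 and O9-C3 are about equally far along at the transition state of the tert-butyl member, and O9-C3 and C8-C7 are about equally far along at the transition state of the 3-furyl member. How far along the path do these saddle points stand? The transition state is early in both members. Setting the remaining measures side by side, the two members are about the same in the mean share of their change in bond order that the two forming bonds have made, the share of its change in bond order that C8-C7 has made, the share of its change in bond order that O9-C3 has made and the synchronicity, all at the transition state.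

Where does the step end? The reaction energy in electronic energy between the separate, relaxed molecules of the two sides at ωB97M-V/def2-TZVP//B3LYP-D3(BJ)/def2-SVP in the gas phase for the 3-furyl member, -68.4 kcal/mol, is higher than that for the tert-butyl member, -70.0 kcal/mol. Last we turn to the energies from the geometry calculation itself: the barrier in electronic energy above the separated molecules at B3LYP-D3(BJ)/def2-SVP in the gas phase for the 3-furyl member, -4.9 kcal/mol, is lower than that for the tert-butyl member, -3.7 kcal/mol.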